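I start with the bond that forms and the bond that breaks: `[Pd+:2]([c:5]1cc2cc(S(=O)(=O)Nc3[nH]c4ccccc4n3)ccc2oc1=O)(<-[P:1](C(C)(C)C)(C(C)(C)C)C(C)(C)C)<-[OH:6][B-:3]([c:4]1ccc(cc1)F)(O)O>>[Pd:2](<-[OH:6][B:3](O)O)([c:4]1ccc(cc1)F)([c:5]1cc2c(ccc(c2)S(Nc2nc3c(cccc3)[nH]2)(=O)=O)oc1=O)<-[P:1](C(C)(C)C)(C(C)(C)C)C(C)(C)C`. C4 leaves B3 for Pd2. The step is a transmetalation from a bound boronate. Palladium first. Pd2 holds C5 of the coumarin ring, and it holds O6. The phosphine is tri-tert-butylphosphine, bound through P1. The far edge of the coumarin carries a sulfonyl amino link to a benzimidazole. Boron next. B3 holds O6, its hydroxy groups and C4 of the fluorophenyl ring, with the fluorine para to C4. C4 already touches Pd2 at the start, though the drawing shows no bond between the two. Both geometries and energies stem from OrbMol v2, which is a neural network potential.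

The forecaster saw the drawing alone and reasoned that the boronate, held through O6 with C4 already leaning onto the cationic metal, had paid much of the cost of organising the ring through palladium, O6, boron and carbon. The forecaster judged the bond from C4 to B3 electron-rich, the anionic boron making the fluoroaryl group a fair nucleophile, and gave the para fluorine little weight. The electron-poor coumarin was thought to make palladium more electrophilic, which pointed to a modest barrier, its main cost being loss of the bond from boron to carbon before the new bond to palladium was complete. The saddle point was pictured as fairly late and bridged at the ipso carbon, with the new bond already near a normal aryl bond and the old one moderately stretched. The end was pictured as neutral boric acid weakly held through O6, with a strong new aryl bond and the internal charge separation gone, both counting in its favour. Against that, the forecaster weighed C4 sitting opposite the phosphine, two strong donors facing each other, and the big ligand pressing on the aryl groups beside it. The balance was called moderately exothermic.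

Now the numbers. Values are gas-phase electronic energy, counted from the starting minimum. I find a saddle point 11.1 kcal/mol above the start. The barrier rests on one starting conformer. For the barrier the guess stood at 10.0 kcal/mol, 1.1 kcal/mol too low. The end lies 3.1 kcal/mol below the start. That leaves 14.2 kcal/mol for the reverse step. For the end minus the start the forecast was -12.0 kcal/mol, 8.9 kcal/mol too low. The potential approximates ωB97M-V in def2-TZVPD.

I turn to the bonds. Pd2-C4 goes from 2.36 Å in the starting form to 2.14 Å at the top of the barrier and to 2.02 Å in the final form. The guess of 2.22 Å for the forming bond at the transition state ended up 0.08 Å too long. C4-B3 is 1.65 Å in the starting form and 1.99 Å at the top of the barrier. The guess for the breaking bond at the transition state, 1.85 Å, lay 0.14 Å too short. Now the oxygen side. Pd2-O6 runs from 2.14 Å in the starting form to 2.17 Å at the top of the barrier. B3-O6 is 1.55 Å in the starting form, 1.47 Å at the top of the barrier and 1.40 Å in the final form. I check the ring next. The angle C4-Pd2-O6 is 69° in the starting form, 79° at the top of the barrier and 83° in the final form. I look around the metal. Around Pd2, C4 faces P1 and O6 faces C5 at the top of the barrier. In the starting form Pd2-P1 is 2.35 Å, at the top of the barrier 2.40 Å, in the final form 2.49 Å. Pd2-C5 is 1.95 Å in the starting form, 1.96 Å at the top of the barrier and 1.97 Å in the final form. Only this step of the coupling was computed, starting from the bound boronate.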